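`[H]/N=[c:9]1/o[c:4](O)[c:6](N)[n:3]1C>>[H]/N=[C:9]1/O[C@:4]1(O)/[C:6](N)=[N:3]/C`

Which ring carbon, the one that bears the hydroxyl group or the one that bears the amino group, is most negative at the transition state of the three places?

As drawn, the reactant is a five-membered ring holding one oxygen and one methylated nitrogen, with an imino group outside the ring. In the product a three-membered ring of two carbons and the oxygen stands next to an open amidine arm. C4-C9 forms and N3-C9 breaks.

In e, and in the order reactant end of the path, transition state, product end, the labelled atoms bear these IAO charges, at B3LYP-D3(BJ)/def2-SVP: C9 0.40, 0.39, 0.33; N3 -0.17, -0.32, -0.35; C6 0.06, 0.23, 0.24; C4 0.31, 0.17, 0.32.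

C4 is the ring carbon that bears the hydroxyl group, bonded to the ring oxygen, and of the three places it is at the transition state that C4 is most negative: by 0.14 e against the reactant end of the path, by 0.15 e against the product end.

N3 is the nitrogen with the methyl group, and the two largest shifts toward negative charge among the labelled atoms on the way to the transition state are N3's and C4's: 0.15 e and 0.14 e.

C6, the carbon with the amino group, sits between C4 and N3, and among the labelled atoms C6 has become more positive by 0.17 e on the way to the transition state, more than any other.

Bond by bond, the Wiberg order (IAO basis, at B3LYP-D3(BJ)/def2-SVP) at the reactant end of the path, the transition state, the product end: C4-C9 0.02, 0.40, 0.93; N3-C9 1.14, 0.40, 0.01; N3-C6 1.00, 1.44, 1.74; C4-C6 1.61, 1.16, 0.95.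

C9 is the carbon of the imino group, bonded to the ring oxygen; of the bonds that form or break, N3-C9, which breaks, has come furthest at the transition state, 66% of its change in bond order, and C4-C9, which forms, least, 42%.

Reactant end of the path, transition state, product end: in that order, the sum of the Wiberg orders of the changing bonds that end at one atom: C4 (C4-C9 and C4-C6): 1.63, 1.56, 1.88, the transition state's neither the lowest nor the highest of the three by as much as 0.10; N3 (N3-C9 and N3-C6): 2.14, 1.84, 1.75, the transition state's neither the lowest nor the highest of the three by as much as 0.10; C6 (N3-C6 and C4-C6): 2.61, 2.60, 2.69, all three within 0.10 of each other.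

Of every 100 labelled atoms, in the steps computed for this set as this one was, that have two or more changing bonds and are more negative at the transition state than at either end of the path, the sum of these bonds' orders is lowest at the transition state, by 0.10 or more against both ends, in 95, neither lowest nor highest by that much in 5, and highest in 0; C4 is one of the 5 in which it is neither.

The reacting atoms C9, N3, C6 and C4 make a ring of four atoms at the transition state, and for the passage over it the calculation finds a barrier of 69.6 kcal/mol in electronic energy above the minimum at the reactant end of the path at ωB97M-V/def2-TZVP//B3LYP-D3(BJ)/def2-SVP in the gas phase.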